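Student: If `N[C:1]1=C[CH:9]=[CH:8][C:5]1=O` contracts to `NC1=C[C@@H]1C=C=O`, which bond goes, which one comes, and how high is the hill?

Tutor: Start with what the drawings show. The reactant is a five-membered ring. C1 carries the amino group and is double-bonded to an unlabelled ring carbon. C5 is the carbonyl carbon, joined to C1 on one side and to C8 on the other. C8 and C9 share the second double bond of the ring. With labels the step is `N[C:1]1=C[CH:9]=[CH:8][C:5]1=O>>N[C:1]1=C[C@@H:9]1[CH:8]=[C:5]=O`. In the product C1, the unlabelled carbon and C9 make a three-membered ring, and C9 carries a side arm of C8, C5 and the oxygen. To get there, C5-C1 breaks and C1-C9 forms. C5-C8 rises to a double bond, and C8-C9 drops to a single bond. The reacting atoms C1, C5, C8 and C9 form a ring of four atoms at the transition state.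

What would one expect from the structures alone? The forecaster reasoned that the amino group should steady whatever character grows on C1 once its bond to the carbonyl carbon loosens. It reasoned that the carbonyl group should do the same for C5. The forecaster concluded that the rupture would come first, and that C1 could close onto C9 only once it had been set free. It thought that such a sequence would give the path two stages across one saddle point. The forecaster judged that the product should be much the higher in energy, so that the saddle point should come late. For the barrier it guessed a value suited to a formally forbidden shift against an unfavourable reaction energy.

Now walk along the computed path. Two conventions are needed: unless something else is named, an energy here is an electronic energy at B3LYP-D3(BJ)/def2-SVP in the gas phase, and a barrier is counted from the minimum at the reactant end of the path, and by bond order is meant the Wiberg bond order in the IAO basis, by charge the IAO charge.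

Look at the ring where the old bond is stretching and ask where C9 stands relative to C1: at 25% of the stretch of the path in which the bonds change the electronic energy at B3LYP-D3(BJ)/def2-SVP in the gas phase is 31.5 kcal/mol above the minimum at the reactant end of the path, with C1-C9 at 2.27 Å (bond order 0.05), C5-C1 at 2.08 Å (0.58).

The next thing to watch is the distance from C1 to C9, and whether anything remains between C5 and C1. Near the product end, at 97% of that stretch the energy is 66.9 kcal/mol, with C1-C9 at 1.63 Å (bond order 0.85), C5-C1 at 2.75 Å (0.01).

Between these two points lies the top. Where exactly? The transition state comes at 82% of the stretch of the path in which the bonds change. On its position, the blind forecast that the transition state would be late holds: judged by how far the bond changes have come, the transition state is late.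

Do the two bonds change together or one after the other? C5-C1 reaches half of its change at 36% of the stretch of the path in which the bonds change, whereas C1-C9 reaches half of its change at 78% of that stretch. Concerning the sequence, the blind forecast that C5-C1 would change before C1-C9 along the path holds: along the path C5-C1 changes before C1-C9. The forecast that the path would run in two stages does not hold: the path has a single stage.

That leaves the height of the hill. The calculation gives a barrier in electronic energy above the minimum at the reactant end of the path at B3LYP-D3(BJ)/def2-SVP in the gas phase that comes to 76.6 kcal/mol. A second level on the same geometries yields a barrier in electronic energy above the minimum at the reactant end of the path at ωB97M-V/def2-TZVP//B3LYP-D3(BJ)/def2-SVP in the gas phase that comes to 75.2 kcal/mol. As for the height, the blind forecast of 50.0 kcal/mol for the barrier in electronic energy above the minimum at the reactant end of the path at B3LYP-D3(BJ)/def2-SVP in the gas phase came out 26.6 kcal/mol too low.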